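We begin with the ring of atoms in which the bonds change, and we draw the step on the board: `O=[S@:8]1[CH2:4][CH:5]=[CH:9][C@@H:2](c2ccc(C(F)(F)F)cc2)[O:3]1>>O=[S:8]=[O:3].FC(F)(F)c1ccc(/[CH:2]=[CH:9]/[CH:5]=[CH2:4])cc1`. Going round the reactant, we read C2, O3, S8, C4, C5, C9 and back to C2, a ring of six atoms as drawn. S8 carries an oxygen outside the ring, C2 carries the aryl ring with its trifluoromethyl group, and C4 is a methylene carbon. C5 and C9 share the one double bond of the ring.

Two bonds break: C4-S8 and C2-O3. C5-C9 drops to a single bond, C4-C5 rises to a double bond, C9-C2 rises to a double bond, and O3-S8 rises to a double bond. That leaves S8 with its two oxygens as sulfur dioxide, and a chain of four carbons with the aryl ring on C2. At the saddle point, the reacting atoms form a ring of six atoms, and its shape is endo. The step drawn here, read from left to right, is a retro-hetero-Diels-Alder loss of sulfur dioxide from a sultine to a diene.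

The saddle point and the minima on both sides are optimised at B3LYP-D3(BJ)/def2-SVP, and every other level here is a single point on those same geometries. What does a change of level do to the barrier of this one step? How high does the barrier stand at each level? And how large is the reaction energy at each? Before we write any energy, we fix the convention: what follows is electronic energy at B3LYP-D3(BJ)/def2-SVP in the gas phase wherever nothing else is named, with each barrier counted from the reactant at its lowest located minimum.

We take the shifts first, one level at a time. Set against B3LYP-D3(BJ)/def2-SVP, M06-2X/6-31G(d)//B3LYP-D3(BJ)/def2-SVP raises the barrier, counted from the reactant at its lowest located minimum, by 7.3 kcal/mol, both in electronic energy in the gas phase. Next on the board, set against B3LYP-D3(BJ)/def2-SVP, ωB97X-D/def2-SVP//B3LYP-D3(BJ)/def2-SVP raises the barrier, counted from the reactant at its lowest located minimum, by 7.6 kcal/mol, both in electronic energy in the gas phase. The third entry completes the row: set against B3LYP-D3(BJ)/def2-SVP, ωB97M-V/def2-TZVP//B3LYP-D3(BJ)/def2-SVP raises the barrier, counted from the reactant at its lowest located minimum, by 3.7 kcal/mol, both in electronic energy in the gas phase.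

Now the barriers themselves, in the same order, with the geometry's own level at the head of the row. At the head we write a barrier of 16.9 kcal/mol in electronic energy above the reactant at its lowest located minimum at B3LYP-D3(BJ)/def2-SVP in the gas phase. The first single point gives a barrier of 24.2 kcal/mol in electronic energy above the reactant at its lowest located minimum at M06-2X/6-31G(d)//B3LYP-D3(BJ)/def2-SVP in the gas phase. The second brings a barrier of 24.4 kcal/mol in electronic energy above the reactant at its lowest located minimum at ωB97X-D/def2-SVP//B3LYP-D3(BJ)/def2-SVP in the gas phase. The row closes with a barrier of 20.5 kcal/mol in electronic energy above the reactant at its lowest located minimum at ωB97M-V/def2-TZVP//B3LYP-D3(BJ)/def2-SVP in the gas phase.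

One question stays open on the board: what lies between the sultine and the separated sulfur dioxide and diene? We start a new row with a 10.1 kcal/mol reaction energy in electronic energy between the separate, relaxed molecules of the two sides at B3LYP-D3(BJ)/def2-SVP in the gas phase. Beside it goes a 15.1 kcal/mol reaction energy in electronic energy between the separate, relaxed molecules of the two sides at M06-2X/6-31G(d)//B3LYP-D3(BJ)/def2-SVP in the gas phase. Then we write a 12.8 kcal/mol reaction energy in electronic energy between the separate, relaxed molecules of the two sides at ωB97X-D/def2-SVP//B3LYP-D3(BJ)/def2-SVP in the gas phase. The row ends with a 5.3 kcal/mol reaction energy in electronic energy between the separate, relaxed molecules of the two sides at ωB97M-V/def2-TZVP//B3LYP-D3(BJ)/def2-SVP in the gas phase.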